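I start at the reactant end of the path, with the two partners as they are drawn. The reaction on the page is `C[N+:7](=[CH2:5])[N-:9]C(=O)C(F)(F)F.COB(OC)[C:8]#[CH:2]>>COB(OC)[C:8]1=[CH:2][N:9](C(=O)C(F)(F)F)[N:7](C)[CH2:5]1`. As drawn, from left to right, this step is a 1,3-dipolar cycloaddition of an azomethine imine to an alkyne.

I take the left partner. N7 carries a methyl group and a positive charge. N7 has a double bond to C5, a methylene carbon. N7 also has a single bond to N9. N9 carries the negative charge and the trifluoroacetyl group. I read that as a chain of three atoms: C5, N7, N9.

I take the right partner. C8 and C2 share a triple bond. C8 carries the boron, and the boron carries two methoxy groups. C2 carries a hydrogen.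

Now the right side of the arrow. The product holds a five-membered ring. I walk round it: C5, C8, C2, N9, N7, and back to C5. Two bonds form: C5-C8 and N9-C2. So the two ends of the chain, C5 and N9, each take a carbon of the triple bond. C5-N7 drops to a single bond. C8-C2 is triple on the left of the arrow and double on the right. The two formal charges are gone in the drawing of the product. The boron stays on C8, and the trifluoroacetyl group stays on N9. So the boron sits on the ring carbon joined to C5, and the hydrogen sits on the ring carbon joined to N9. I commit to that map.

Now I need numbers. Here the level is B3LYP-D3(BJ)/def2-SVP in the gas phase, energies are told in electronic energy and a barrier is measured from the complex of the two partners, save where something else is named. The bond orders are of Wiberg's kind, in the IAO basis.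

I fix my eye on two pairs of atoms: C5 with C8, and N9 with C2. 2% of the way along the stretch of the path in which the bonds change, the electronic energy at B3LYP-D3(BJ)/def2-SVP in the gas phase lies 5.4 kcal/mol above the complex of the two partners; C5-C8 measures 2.75 Å (bond order 0.06), N9-C2 measures 2.57 Å (0.07).

Where does the transition state lie? The transition state comes at 40% of the stretch of the path in which the bonds change.

How high does it stand? The climb comes out as a barrier of 10.8 kcal/mol in electronic energy above the complex of the two partners at B3LYP-D3(BJ)/def2-SVP in the gas phase. Beside it stands a barrier of 13.8 kcal/mol in electronic energy above the complex of the two partners at ωB97M-V/def2-TZVP//B3LYP-D3(BJ)/def2-SVP in the gas phase.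

How far have the two forming bonds come at the transition state? The two forming bonds have made 28% of their change in bond order at the transition state, on average: by that measure (under 40% early, over 60% late) it is early; where it lies on the way, in per cent of the stretch, is another measure. Along the path the bonds change in one stage.

I go on to the atoms of the ring. C5 and C8 are my pair again, and so are N9 and C2. 97% of the way along the stretch of the path in which the bonds change, the electronic energy at B3LYP-D3(BJ)/def2-SVP in the gas phase lies 31.2 kcal/mol below the complex of the two partners; C5-C8 measures 1.55 Å (bond order 0.96), N9-C2 measures 1.52 Å (0.99).

I check: the point at 97% of that stretch is not the path's end: its energy stands 20.0 kcal/mol above the minimum at the product end of the path. The calculation gives a -51.2 kcal/mol reaction energy in electronic energy between the minima at the two ends of the path at B3LYP-D3(BJ)/def2-SVP in the gas phase.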